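`OC[C:9](/[CH:1]=[CH:6]\[CH:5]=[CH2:2])=[CH2:8]>>OC[C:9]1=[CH:1][CH:6]=[CH:5][CH2:2][CH2:8]1`

`COC(=O)c1ccc([C:9](/[CH:1]=[CH:6]\[CH:5]=[CH2:2])=[CH2:8])cc1>>COC(=O)c1ccc([C:9]2=[CH:1][CH:6]=[CH:5][CH2:2][CH2:8]2)cc1`

One class holds both reactions shown: taken from left to right as drawn, either one is a 6 pi electrocyclic ring closure.

The single change between the two structures is the group on C9. In the hydroxymethyl member that group is a methylene carbon carrying a hydroxyl; in the 4-(methoxycarbonyl)phenyl member it is a benzene ring, bound to C9 through one ring carbon, with the methyl ester on the ring carbon opposite. The left-hand side of each reaction is an open carbon chain running C8, C9, C1, C6, C5, C2, with the group as a branch on C9 and a methylene end at C8 and at C2. The right-hand side is a six-membered carbon ring made of those same six carbons. What the ring has and the chain lacks is the bond between the two ends: C2-C8 forms. No atom loses a neighbour. C1-C9 rises to a double bond, and so does C5-C6. C9-C8, C6-C1 and C2-C5 each drop to a single bond. C9 is itself one of the atoms whose bonds change, so the group stands directly on such an atom on both sides: on a chain carbon beside the C8 methylene end at left, on a ring carbon of the C1-C9 double bond at right. The ester stands further off, across the benzene ring from C9, and the hydroxyl sits one carbon away from C9.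

Both reaction energies are defined alike: the difference between the reactant and the product, each at its lowest located minimum, with the left-hand side subtracted; the structures of reactants and products were optimised once, at B3LYP-D3(BJ)/def2-SVP, and their harmonic frequencies come from that level too; lower means more negative or less positive, and a lower member is named only where the two differ by more than 1.0 kcal/mol; the level B3LYP-D3(BJ)/def2-SVP and the gas phase are common to the four reaction energies; each free energy is that of ideal gases at 1 atm and 298.15 K. The reaction energies in electronic energy are -20.1 kcal/mol (the hydroxymethyl member) and -21.9 kcal/mol (the 4-(methoxycarbonyl)phenyl member): a difference of 1.8 kcal/mol, and the 4-(methoxycarbonyl)phenyl member lies lower. For the reaction energy in free energy the calculation returns -17.5 kcal/mol for the hydroxymethyl member and -18.5 kcal/mol for the 4-(methoxycarbonyl)phenyl member; the two differ by 1.0 kcal/mol: too close to call. Subtracting the hydroxymethyl member's reaction energy from the 4-(methoxycarbonyl)phenyl member's gives the energy of a formal exchange: the 4-(methoxycarbonyl)phenyl member's reaction forwards, the hydroxymethyl member's backwards. The shifts from electronic energy to free energy are +2.6 kcal/mol (the hydroxymethyl member) and +3.4 kcal/mol (the 4-(methoxycarbonyl)phenyl member); with its sign, the difference is -1.8 kcal/mol before and -1.0 kcal/mol after the change, 0.8 kcal/mol apart. In this class, where 146 pairs of 97 reactions are counted, a reaction energy shifts by 3.2 kcal/mol in the median, a difference by 0.2 kcal/mol (sizes only); eight in ten differences change by 0.7 kcal/mol at most; ranking is possible in electronic energy for 101 pairs: in free energy the ranking comes out the same in 84, opposite in none, too close to call in 17; this pair is one of the pairs counted for the class. Given a further pair from this class, the difference in free energy can be put equal to the one in electronic energy, a rule that is off by 0.7 kcal/mol or less eight times out of ten; of the 101 ranked pairs the ranking survives in 84; one reaction energy alone shifts by 3.2 kcal/mol in the median, at least double the 0.2 kcal/mol of a difference; the counts compare one setting with the other and give no verdict on the harmonic treatment. The rule, applied to this pair, misses by 0.8 kcal/mol, outside the 0.7 kcal/mol allowed; and a ranking is possible in electronic energy (the 4-(methoxycarbonyl)phenyl member lower) but not in free energy.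

How often such an estimate holds was counted on some computed cases of the class; for further cases it may hold less often.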